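The forecaster thought at once of the acetyl group. Let us put the drawing on the board: `CC(=O)[N-:2][N+:9](C)=[CH2:6].FC(F)[C:1]#[CH:3]>>CC(=O)[N:2]1[N:9](C)[CH2:6][CH:3]=[C:1]1C(F)F`. As drawn, from left to right, this step is a 1,3-dipolar cycloaddition of an azomethine imine to an alkyne. Partner A is `[CH2:6]=[N+:9](C)[N-:2]C(C)=O`, which bears N2, C6 and N9, and partner B is `[CH:3]#[C:1]C(F)F`, which bears C1 and C3.

We read the drawing slowly. Partner A carries the acetyl group on N2, which bears the formal negative charge. N9 bears the formal positive charge and a methyl group, and C6 is the methylene end, double-bonded to N9. In partner B, C1 carries the difluoromethyl group and C3 carries a hydrogen, with a triple bond between them. The drawn product holds a five-membered ring. Two bonds form, C6-C3 and N2-C1. C6-N9 drops to a single bond, and C3-C1 drops to a double bond.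

Back to that first thought. The forecaster reasoned that the acetyl group should spread the negative charge of N2 into its carbonyl. N2 would then be a weaker nucleophile than a bare amide anion, and its bond to C1 should stay long at the transition state. The forecaster thought the difluoromethyl group would make C1 the more electrophilic alkyne carbon, which is probably mistaken, as such a group usually makes the far carbon, C3, the more electrophilic one. The forecaster mistook C6 for the nucleophilic end of the dipole, which in an azomethine imine is the terminal nitrogen, N2, and on that premise it reasoned that C6 should attack the unsubstituted alkyne carbon C3. The forecaster expected C6-C3 to be the shorter of the two forming bonds at the transition state.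

The climb came next in that reasoning. The forecaster reasoned that the acyl group should tame the dipole and push the barrier up. The electron-poor alkyne should work the other way. The forecaster expected a strongly exothermic step, with two sigma bonds gained for one pi bond of the alkyne and the charge separation. It reasoned that this release should place the transition state early, with both forming bonds still long.

Let us keep all of this on the left of the board and open the calculation on the right. The saddle point has a single imaginary frequency of 368i cm-1, and the path has a single stage.

We take the new bonds one at a time. The optimised structure has C6-C3 measuring 2.17 Å at the transition state. The forecast of 2.20 Å for C6-C3 came out 0.03 Å too long, which counts as a hit. On the nitrogen side we find N2-C1 measuring 2.41 Å. The forecast of 2.50 Å for N2-C1 came out 0.09 Å too long, which counts as a hit.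

What does the motion across the saddle point look like? C6-C3 makes up 77% of the stretching of the two forming bonds in the imaginary mode, and N2-C1 makes up 23% of the stretching of the two forming bonds in the imaginary mode.

To go beyond lengths we need one definition on the board: by bond order is meant the Wiberg bond order in the IAO basis, by charge the IAO charge, at B3LYP-D3(BJ)/def2-SVP. The forming bonds come with a bond order of 0.34 for C6-C3 at the transition state and a bond order of 0.20 for N2-C1. The two bonds that were drawn as multiple stand with a bond order of 1.40 for C6-N9 and a bond order of 2.54 for C3-C1. Counted as progress, C6-C3 has covered 33% of the way to its product bond order, and N2-C1 has covered 19% of the way to its product bond order. On average the two forming bonds stand at 26% of their change in bond order. The blind forecast that the transition state would be early holds: the saddle point is early.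

Charge moves between the partners as well: partner A has given up 0.08 e of charge at the transition state, and partner B has taken up 0.08 e of charge at the transition state. Now the frontier orbitals of the two partners. The gap from the HOMO of partner B to the LUMO of partner A at B3LYP-D3(BJ)/def2-SVP, 6.9 eV, is larger than the gap from the HOMO of partner A to the LUMO of partner B at B3LYP-D3(BJ)/def2-SVP, 6.1 eV.

Now the energies, with their convention: here the level is B3LYP-D3(BJ)/def2-TZVP//B3LYP-D3(BJ)/def2-SVP in the gas phase, energies are told in electronic energy and a barrier is measured from the separated molecules, save where something else is named. Bending the first molecule into shape takes 12.2 kcal/mol of electronic energy to distort partner A into its transition-state shape at B3LYP-D3(BJ)/def2-SVP in the gas phase. The second asks for 9.9 kcal/mol of electronic energy to distort partner B into its transition-state shape at B3LYP-D3(BJ)/def2-SVP in the gas phase. Once bent, the two meet with an electronic interaction energy of -18.1 kcal/mol between the two distorted partners at the transition state at B3LYP-D3(BJ)/def2-SVP in the gas phase. At the close of the step stands a reaction energy that comes to -60.3 kcal/mol between the separate, relaxed molecules of the two sides, in electronic energy at B3LYP-D3(BJ)/def2-TZVP//B3LYP-D3(BJ)/def2-SVP in the gas phase.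

That leaves the height of the climb. One set of structures, the saddle point and the minima on both sides as optimised at B3LYP-D3(BJ)/def2-SVP, gives a barrier in electronic energy above the separated molecules in the gas phase of 3.9 kcal/mol at B3LYP-D3(BJ)/def2-SVP, 7.6 kcal/mol at M06-2X/6-311+G(d,p), 6.6 kcal/mol at ωB97X-D/def2-SVP, 10.1 kcal/mol at ωB97X-D/def2-TZVP and 7.8 kcal/mol at B3LYP-D3(BJ)/def2-TZVP. The blind forecast of 16.5 kcal/mol for the barrier in electronic energy above the separated molecules at B3LYP-D3(BJ)/def2-TZVP//B3LYP-D3(BJ)/def2-SVP in the gas phase came out 8.7 kcal/mol too high.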